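As drawn, the step `C[C:4](=O)[N:6](O)/[C:9](O)=[CH:8]\N>>C[C:4](=O)[CH:8](N)/[C:9](O)=[N:6]/O` starts from a nitrogen, N6, that bears a hydroxy group and an acetyl group, whose carbonyl carbon is C4, and that is joined to C9 of a two-carbon unit with a carbon-carbon double bond.

The steps of its class are taken from two public data sets and computed anew: those in which the same pattern of bonds between the same elements forms, breaks and changes in order.

What does each reacting atom carry in the reactant? C4 holds a doubly bonded oxygen and a methyl group, and its remaining bond goes to N6. N6 has three single bonds, to C4, to C9 and to its hydroxy oxygen, and bears no hydrogen. C9 holds a hydroxy group and is tied to C8 by the double bond. C8, the other end of that double bond, bears one hydrogen and an amino group. The four atoms lie in an open chain, in the sequence C4, N6, C9, C8, and the molecule has no ring.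

Which bonds change between these atoms? The two ends of that chain join: C4-C8 forms, a new carbon-carbon bond. N6-C4 breaks, and the acetyl group passes from N6 to C8. N6-C9 rises to a double bond, and C9-C8 drops to a single bond. No hydrogen changes its atom. At the saddle point the reacting atoms C4, N6, C9 and C8 form a ring of four atoms.

What is new in the product? C8 now bears the acetyl group beside its hydrogen and its amino group, and all four of its bonds are single. C9 keeps its hydroxy group and now carries a double bond to N6, which keeps its own hydroxy group.

The geometries come from B3LYP-D3(BJ)/def2-SVP; the barriers, electronic energies in the gas phase, count from the minimum at the reactant end of the path.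

Between B3LYP/def2-SVP and B3LYP-D3(BJ)/def2-SVP this step's barrier moves by +0.2 kcal/mol: from 46.0 kcal/mol to 46.2 kcal/mol. Over 196 steps of the class, computed alike, that change has a median of -0.1 kcal/mol; its middle eight tenths run from -1.3 kcal/mol to +0.7 kcal/mol: this step lies inside that span. A small median move, -0.1 kcal/mol: what counts on a next step of this class computed alike is the allowance, 1.2 kcal/mol around the barrier at B3LYP/def2-SVP with the median added: it held in eight of ten or more of these steps. For this step too the sum came within the allowance: 45.9 kcal/mol, 0.3 kcal/mol from its barrier at B3LYP-D3(BJ)/def2-SVP; taken as it is, the barrier at B3LYP/def2-SVP misses that at B3LYP-D3(BJ)/def2-SVP by 0.2 kcal/mol; this step is one of the 196 steps counted.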